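At the reactant end of the path stand two molecules: the six-membered ring `[cH:4]1[cH:10][n:5][n:9][cH:2][n:7]1` and the alkene `C[C:1](C)=[CH2:8]`. The ring holds three nitrogen atoms, N5, N7 and N9, and three carbon atoms, C2, C4 and C10. N5 and N9 are neighbours. C2 stands between N9 and N7, C4 between N7 and C10, and C10 closes the ring to N5. Each ring carbon bears one hydrogen. In the alkene, C1 carries two methyl groups, C8 is a methylene end, and a double bond joins the two. Drawn as one line, the step is `[cH:4]1[cH:10][n:5][n:9][cH:2][n:7]1.C[C:1](C)=[CH2:8]>>C[C:1]1(C)[C@H:10]2[CH:4]=[N:7][C@H:2]([N:9]=[N:5]2)[CH2:8]1`.

The step drawn here, read from left to right, is a Diels-Alder reaction of an azine with an alkene.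

The drawing tells which bonds change. C10 and C2 stand opposite each other in the ring: C10-C1 forms and C2-C8 forms. C1-C8 drops to a single bond. N5-N9 rises to a double bond, and so does C4-N7. C10-N5, N9-C2, C4-C10 and C2-N7 each drop to a single bond. In the drawn product, `C[C:1]1(C)[CH2:8][C@@H:2]2[N:7]=[CH:4][C@H:10]1[N:5]=[N:9]2`, C10 and C2 are bridgeheads, linked by three bridges of two atoms each: N5 and N9, C4 and N7, C1 and C8. The two methyl groups stay on C1, and each of C2, C4 and C10 keeps its hydrogen. Every atom of the two molecules is still there on the right-hand side.

Unless something else is named, an energy here is an electronic energy at B3LYP-D3(BJ)/def2-SVP in the gas phase, and a barrier is counted from the complex of the two partners. The charges are IAO charges and the bond orders are of Wiberg's kind, in the IAO basis. How far apart do C10 and C1 stand, and C2 and C8, at a point on the climb? 26% into the stretch of the path in which the bonds change, the electronic energy at B3LYP-D3(BJ)/def2-SVP in the gas phase stands at 16.9 kcal/mol above the complex of the two partners; C10-C1 is 2.50 Å long (bond order 0.12), C2-C8 is 2.32 Å long (0.17).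

The path runs in one stage. Where does the transition state lie? The transition state lies at 51% of the stretch of the path in which the bonds change.

How far have the two forming bonds come there? The two forming bonds have made 41% of their change in bond order at the transition state, on average: by that measure (under 40% early, over 60% late) it is central; where it lies on the way, in per cent of the stretch, is another measure.

How high is the transition state? The calculation gives a barrier of 22.7 kcal/mol in electronic energy above the complex of the two partners at B3LYP-D3(BJ)/def2-SVP in the gas phase. Beside it stands a barrier of 24.8 kcal/mol in electronic energy above the complex of the two partners at ωB97M-V/def2-TZVP//B3LYP-D3(BJ)/def2-SVP in the gas phase.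

On the far side of the transition state, the atoms to look at are again C10 and C1, C2 and C8. What are their distances now? 77% into the stretch of the path in which the bonds change, the electronic energy at B3LYP-D3(BJ)/def2-SVP in the gas phase stands at 12.7 kcal/mol above the complex of the two partners; C10-C1 is 2.01 Å long (bond order 0.63), C2-C8 is 1.76 Å long (0.79).

At 77% of that stretch the path is not yet at its end: the energy there lies 20.6 kcal/mol above the minimum at the product end of the path. The whole step comes out with a reaction energy of -7.9 kcal/mol in electronic energy between the minima at the two ends of the path at B3LYP-D3(BJ)/def2-SVP in the gas phase. B3LYP-D3(BJ)/def2-SVP puts this step's reaction energy too high: on the same geometries ωB97M-V/def2-TZVP gives -13.5 kcal/mol.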